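A: Start with what is drawn. The reactant `C[N:3]1O[C@@H:1]1[O:9][CH3:4]` has a three-membered ring made of C1, N3 and an oxygen. N3 carries a methyl group. C1 carries a hydrogen and the methoxy group, whose oxygen is O9 and whose methyl carbon is C4.

B: And the product?

A: It is `C[N:3](O[CH:1]=[O:9])[CH3:4]`, an open chain. N3 now bears two methyl groups, and C1 is joined to O9 by a double bond.

B: Then name the bonds.

A: C4-N3 forms. C4-O9 breaks. C1-N3 breaks, and with it the small ring is gone. C1-O9 rises to a double bond. The reacting atoms C1, N3, C4 and O9 close a ring of four atoms at the transition state.

B: A forecaster who saw only these structures had a view. What was it?

A: The forecaster reasoned that O9 could push electron density toward C1 while the ring bond stretches. It expected the ring bond to give way ahead of the methyl shift. The forecaster thought that O9 would then take on positive character, so that C4 would become open to attack by N3. It therefore expected one saddle point placed at the methyl transfer, late on the path, with ring opening and methyl migration as two separate stages.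

B: And the height?

A: The forecaster argued that a methyl group passing between two heteroatoms in a tight cyclic arrangement should be costly. It also thought that charge separation should find no help in this medium, and it expected the opening of the ring to give some of the cost back.

B: Now the conventions, then the path.

A: On the energies, what follows is electronic energy at B3LYP-D3(BJ)/def2-SVP in the gas phase wherever nothing else is named, with each barrier counted from the minimum at the reactant end of the path. For the bonds, charges are IAO charges and bond orders are Wiberg bond orders in the IAO basis.

B: Where does the top of the path lie?

A: In the calculation, the transition state comes at 20% of the stretch of the path in which the bonds change.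

B: What do the methyl carbon and the ring bond look like there?

A: Look at C4 between its two partners, and at C1-N3 beside them: 20% into the stretch of the path in which the bonds change, the electronic energy at B3LYP-D3(BJ)/def2-SVP in the gas phase stands at 65.5 kcal/mol above the minimum at the reactant end of the path; C4-N3 is 2.16 Å long (bond order 0.42), C4-O9 is 2.14 Å long (0.39), C1-N3 is 1.43 Å long (0.88).

B: So which of the three is the odd one out at that point?

A: At the transition state, C4-N3 is further along than C1-N3, and at the transition state, C4-O9 is further along than C1-N3.

B: The position of the saddle point, then.

A: The blind forecast that the transition state would be late does not hold: judged by how far the bond changes have come, the transition state is early.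

B: Give me the barrier itself.

A: The path's own level yields a barrier in electronic energy above the minimum at the reactant end of the path at B3LYP-D3(BJ)/def2-SVP in the gas phase that comes to 65.5 kcal/mol. On the same geometries the second level returns a barrier in electronic energy above the minimum at the reactant end of the path at ωB97M-V/def2-TZVP//B3LYP-D3(BJ)/def2-SVP in the gas phase that comes to 69.5 kcal/mol.

B: How does that compare with the number put forward beforehand?

A: As to the height, the blind forecast of 36.0 kcal/mol for the barrier in electronic energy above the minimum at the reactant end of the path at B3LYP-D3(BJ)/def2-SVP in the gas phase was 29.5 kcal/mol too low.

B: Go on toward the product end. What should I watch next?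

A: The ring bond, and whether the methyl group has settled on N3: 75% into the stretch of the path in which the bonds change, the electronic energy at B3LYP-D3(BJ)/def2-SVP in the gas phase stands at 1.3 kcal/mol below the minimum at the reactant end of the path; C4-N3 is 1.46 Å long (bond order 0.99), C4-O9 is 2.77 Å long (0.01), C1-N3 is 1.73 Å long (0.42).

B: Where does each bond cross its midpoint?

A: For the new bond, C4-N3 reaches half of its change at 24% of the stretch of the path in which the bonds change. For the ring bond, C1-N3 reaches half of its change at 71% of that stretch.

B: That brings us to the sequence.

A: The blind forecast that C1-N3 would change before C4-N3 along the path does not hold: along the path C4-N3 changes before C1-N3.

B: And the old bond of the methyl group, set against the ring bond?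

A: Here along the path C4-O9 changes before C1-N3.

B: What remains is the number of stages.

A: On the shape of the path, the blind forecast that the path would run in two stages does not hold: the path has a single stage.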